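`C[C:4](C)=[CH:8][NH:7][C:5](N)=O`

Start with the ring of four reacting atoms at the saddle point, C4, C8, N7 and C5, and keep them in view as you read the step: `C[C:4](C)=[CH:8][NH:7][C:5](N)=O>>[H]/[N:7]=[CH:8]/[C:4](C)(C)[C:5](N)=O`. A carbon-carbon bond forms, a carbon-nitrogen bond breaks, a carbon-nitrogen single bond becomes a double bond and a carbon-carbon double bond becomes a single bond: this step and the other members of its class, steps that start from one molecule, taken from two public data sets and computed anew, share this pattern of bonds. Membership goes by the changing bonds and by which of them share an atom, not by what else the molecule bears; the largest member has 10 non-hydrogen atoms.

What are you looking at on the left? A urea, with C5 as its carbonyl carbon: C5 bears the oxygen, an amino group and N7. N7 carries one hydrogen and links C5 to C8. C8 bears one hydrogen and a double bond to C4, and C4 bears two methyl groups. How many bonds form and how many break? One of each: C5-C4 forms and N7-C5 breaks. What happens to the two bonds at C8? N7-C8 rises to a double bond and C4-C8 drops to a single bond. And what do you find on the right? C4 is a carbon bearing four carbons: its two methyl groups, C5 and C8. C5 is the carbonyl carbon of a primary amide, with C4 in place of N7, and N7, with its one hydrogen, is the nitrogen of an imine at C8.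

In this class one molecule passes through the saddle point; its barriers here are measured from the minimum at the reactant end of the path, at B3LYP-D3(BJ)/def2-SVP, gas phase, on that level's own geometries and harmonic frequencies. Vibrations keep half a quantum each even at absolute zero: the zero-point energy; its change on the way to the saddle point goes into the barrier. This step's barrier goes from 70.4 kcal/mol in electronic energy to 67.6 kcal/mol with zero-point energy: by -2.8 kcal/mol. 194 of this class's steps give a median correction of -2.3 kcal/mol; their middle four fifths span -3.1 kcal/mol to -1.6 kcal/mol; the step told here lies inside that range. A margin of 0.8 kcal/mol around the electronic barrier less 2.3 kcal/mol took in at least four in five of these steps: keep it for a further step. For this step the median correction gives 68.1 kcal/mol, the computed barrier 67.6 kcal/mol: a gap of 0.5 kcal/mol, inside the margin.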